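In `C[SiH:6](C)[C:1](C1CC1)=[O:2]>>C[SiH:6](C)[O:2][C:1]C1CC1`, the bond Si6-O2 has to be made and the bond Si6-C1 has to be broken. As drawn, from left to right, this step is a 1,2-shift of silicon from carbon to oxygen in an acylsilane. The reactant carries a carbonyl group, with C1 double-bonded to O2. C1 has two further neighbours: Si6 and one carbon of a cyclopropyl ring. Besides C1, Si6 bears two methyl groups and one hydrogen atom. O2 has no partner other than C1 in the reactant. The silicon therefore moves between two atoms that are directly bonded to each other. In the product, Si6 is attached to O2, C1-O2 drops to a single bond, and C1 has two bonds, one to O2 and one to the cyclopropyl ring: as drawn, a siloxycarbene. Gas phase, electronic energies, barriers from the reactant at its lowest located minimum; the geometries come from B3LYP-D3(BJ)/def2-SVP. At B3LYP/def2-SVP this step's barrier is 34.7 kcal/mol, at B3LYP-D3(BJ)/def2-SVP 35.5 kcal/mol: a move by +0.8 kcal/mol. In its class, 87 steps computed alike, the same change comes to +1.4 kcal/mol in the median and to between +0.6 kcal/mol and +2.0 kcal/mol in eight of ten: this step lies inside that span. The barrier at B3LYP-D3(BJ)/def2-SVP of a next step computed alike is estimated by its barrier at B3LYP/def2-SVP with the class's median added, give or take 0.8 kcal/mol: eight of ten or more of the counted steps lay inside. With nothing added this step's barriers at B3LYP/def2-SVP and at B3LYP-D3(BJ)/def2-SVP lie 0.8 kcal/mol apart; the sum with the median, 36.1 kcal/mol, is 0.6 kcal/mol off, within the allowance. This step is one of the 87 steps counted.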